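`[CH:2]#[N+:1][S-:6].CC/[CH:3]=[CH:7]/C=O>>CC[C@@H:3]1[CH:2]=[N:1][S:6][C@H:7]1C=O`

`[CH:2]#[N+:1][S-:6].CO/[CH:3]=[CH:7]/C=O>>CO[C@H:3]1[CH:2]=[N:1][S:6][C@@H:7]1C=O`

Read from left to right, both reactions drawn here are of one class: each is a 1,3-dipolar cycloaddition of a nitrile sulfide to an alkene.

One group on one carbon separates the two: the ethyl member carries an ethyl group on C3 of the alkene, and the methoxy member carries a methoxy group there, bonded to C3 through its oxygen. C3 gains a bond in the reaction, and the changed group stands directly on it. The rest is common to both. The nitrile sulfide is a chain of three atoms, C2, N1 and S6, with a triple bond C2-N1, a positive charge on N1 and a negative charge on S6. The alkene has its double bond C3-C7, and C7 carries an aldehyde group. Two bonds form, C2-C3 and S6-C7, and no bond is lost outright. C3-C7 drops to a single bond, and C2-N1 is drawn double in the product. Each product is a five-membered ring of C2, N1, S6, C7 and C3, with the aldehyde group on C7 and the ethyl or methoxy group on C3.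

A gap is called only where it is larger than 1.0 kcal/mol; for either member a barrier is the height above the separated molecules; the geometries come from B3LYP-D3(BJ)/def2-SVP for both levels; all barriers here are electronic energies in the gas phase.

The barriers at B3LYP-D3(BJ)/def2-SVP are 2.4 kcal/mol for the ethyl member and 6.2 kcal/mol for the methoxy member; between the two lies a gap of 3.8 kcal/mol, the ethyl member being the lower.

The ethyl member's barrier stands at 7.6 kcal/mol and the methoxy member's at 11.7 kcal/mol at ωB97M-V/def2-TZVP: the ethyl member has the lower barrier, by 4.1 kcal/mol.

With the change of level the ethyl member's barrier moves by +5.2 kcal/mol and the methoxy member's by +5.5 kcal/mol: the gap (the methoxy member's barrier less the ethyl member's) goes from +3.8 kcal/mol to +4.1 kcal/mol and so moves by 0.3 kcal/mol.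

With 522 pairs of 364 reactions of this class counted, the sizes of the moves have these medians: 5.1 kcal/mol for a barrier, 0.4 kcal/mol for a gap; for eight of ten gaps the move is 0.8 kcal/mol or less; 284 of the pairs have a gap that is called at B3LYP-D3(BJ)/def2-SVP: at ωB97M-V/def2-TZVP the order is kept in 243 of these, turned round in none and too close to call in 41; this pair is one of those counted.

With a further pair of the class in view, the gap at B3LYP-D3(BJ)/def2-SVP stands for the gap at ωB97M-V/def2-TZVP, give or take 0.8 kcal/mol in eight cases of ten; a barrier by itself moves by 5.1 kcal/mol in the median, at least twice as far as a gap (0.4 kcal/mol); none of these numbers says how accurate either level is.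

The gap of this pair moves by 0.3 kcal/mol, which lies within the 0.8 kcal/mol that covers eight cases of ten; the order of the two holds, with the ethyl member the lower at B3LYP-D3(BJ)/def2-SVP as at ωB97M-V/def2-TZVP.

How often such an estimate holds was counted on some computed cases of the class; for further cases it may hold less often.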